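Look at what sits around the reacting atoms in `C[C:8](=[O:5])[C:2](=[C:1]=[O:7])c1ccccn1`. C1 is the ketene carbon, double-bonded to C2 on one side and to O7 on the other. C2 carries two things besides: an acetyl group, whose carbonyl is C8 and O5, and the group that varies from member to member. The partner in every case is `[CH2:6]=[O:4]`, with its carbon C6 and its oxygen O4.

What does the whole change look like? Read the 2-pyridyl member with its labels on: `C[C:8](=[O:5])[C:2](c1ccccn1)=[C:1]=[O:7].[CH2:6]=[O:4]>>C[C:8]1=[C:2](c2ccccn2)[C:1](=[O:7])[O:4][CH2:6][O:5]1`. Two bonds form, O5-C6 and C1-O4. Around them, C8-C2 rises to a double bond, O5-C8 drops to a single bond, C2-C1 drops to a single bond and C6-O4 drops to a single bond. The product, `CC1=C(c2ccccn2)C(=O)OCO1`, holds a six-membered ring. All four members make the same two new bonds.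

What differs, then? The group on C2, and no atom of that group takes part in a bond that forms. Two members put a pyridine ring on C2. In the 2-pyridyl member, the one you have just read, the ring nitrogen is bonded directly to the ring carbon that holds C2. The 3-pyridyl member, `C[C:8](=[O:5])[C:2](=[C:1]=[O:7])c1cccnc1`, has one ring carbon between those two atoms. The other two members put a saturated carbon on C2. In the dimethoxymethyl member, `COC(OC)C(=C=O)C(C)=O`, that carbon bears two methoxy groups and one hydrogen. In the isobutyl member, `CC(=O)C(=C=O)CC(C)C`, that carbon is a methylene joined to a carbon with two methyl groups.

Which member should face the lowest barrier? Here is how a forecaster would argue from the structures. The forecaster reasoned that the ketene carbon C1 would be strongly electrophilic. The forecaster reasoned that the barrier would fall when the group on C2 made C1 more electron-poor, and that it would fall when the group could take up negative charge from the backbone. A group that donated electrons should raise it. The forecaster judged that the 2-pyridyl ring would pull density away most effectively, with its nitrogen nearest the reacting centres. That member should have the lowest barrier. The forecaster thought that the 3-pyridyl ring would withdraw in the same way but more weakly, and that this member would come second. The dimethoxymethyl group was thought to withdraw only inductively through its saturated carbon, and it should come third. The isobutyl group should act as a simple alkyl donor that would raise the electron density at C1, and the forecaster expected that this member would have the highest barrier.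

How high are the barriers, then? To compare them you need one common yardstick: barriers are counted from the separated molecules; unless something else is named they are given in electronic energy, in the gas phase, at ωB97M-V/def2-TZVP//B3LYP-D3(BJ)/def2-SVP. In the calculation, the blind forecast that the barriers would rise in the order the 2-pyridyl member, the 3-pyridyl member, the dimethoxymethyl member and the isobutyl member does not hold: in rising order of the barrier in electronic energy above the separated molecules at ωB97M-V/def2-TZVP//B3LYP-D3(BJ)/def2-SVP in the gas phase: the 3-pyridyl member, 4.8 kcal/mol; the dimethoxymethyl member, 6.2 kcal/mol, and the isobutyl member, 6.5 kcal/mol, about the same; the 2-pyridyl member, 8.1 kcal/mol. Across the four members you have a range of 3.3 kcal/mol between the lowest and the highest value of the barrier in electronic energy above the separated molecules at ωB97M-V/def2-TZVP//B3LYP-D3(BJ)/def2-SVP in the gas phase in the series.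

What else changes from member to member along with the barrier? Take one quantity at a time, and start with the geometry of the two new bonds. Begin with the bond from O5 to C6: in rising order of the length of O5-C6 at the transition state: the dimethoxymethyl member, 2.00 Å; the isobutyl member, 2.07 Å; the 2-pyridyl member, 2.15 Å, and the 3-pyridyl member, 2.16 Å, about the same.

Does that distance go along with the barrier?

Among the four members, in two of the four pairs that differ in both, the lower barrier in electronic energy above the separated molecules at ωB97M-V/def2-TZVP//B3LYP-D3(BJ)/def2-SVP in the gas phase goes with the shorter O5-C6 distance at the transition state, in the other two with the longer: the two do not go one way together; in one further pair the barrier differs though that distance does not.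

The other new bond joins O4 to C1: in rising order of the length of C1-O4 at the transition state: the dimethoxymethyl member, 2.05 Å; the isobutyl member, 2.09 Å; the 2-pyridyl member, 2.15 Å, and the 3-pyridyl member, 2.15 Å, about the same.

Does this distance go along with the barrier?

Among the four members, in two of the four pairs that differ in both, the lower barrier in electronic energy above the separated molecules at ωB97M-V/def2-TZVP//B3LYP-D3(BJ)/def2-SVP in the gas phase goes with the shorter C1-O4 distance at the transition state, in the other two with the longer: the two do not go one way together; in one further pair the barrier differs though that distance does not.

Now turn from distances to bond orders. How far have the two new bonds come? Bond orders are Wiberg bond orders in the IAO basis and charges are IAO charges, at B3LYP-D3(BJ)/def2-SVP. The transition state is early in all four members. Count it in bond order: on average the two forming bonds stand at 17% of their change in bond order at the transition state of the 2-pyridyl member, and on average the two forming bonds stand at 17% of their change in bond order at the transition state of the 3-pyridyl member. For the two groups with a saturated carbon on C2, on average the two forming bonds stand at 22% of their change in bond order at the transition state of the isobutyl member, and on average the two forming bonds stand at 26% of their change in bond order at the transition state of the dimethoxymethyl member.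

How evenly do the two bonds share the change? The measure here is the synchronicity. The pyridyl members show a synchronicity of 0.97 at the transition state of the 2-pyridyl member and a synchronicity of 0.98 at the transition state of the 3-pyridyl member. The two members with a saturated carbon on C2 show a synchronicity of 0.93 at the transition state of the isobutyl member and a synchronicity of 0.90 at the transition state of the dimethoxymethyl member.

Now set the two new bonds side by side inside each member: at the transition state of the 2-pyridyl member, O5-C6 and C1-O4 are about equally far along, and at the transition state of the 3-pyridyl member, O5-C6 and C1-O4 are about equally far along. Then the isobutyl member: O5-C6 and C1-O4 are about equally far along at the transition state of the isobutyl member. For the dimethoxymethyl member you have the two lengths to compare: C1-O4 at the transition state of the dimethoxymethyl member, 2.05 Å, is longer than O5-C6, 2.00 Å.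

One quantity remains, the energy of the whole reaction. Compare each pair of reactants with its product: in rising order of the reaction energy in electronic energy between the separate, relaxed molecules of the two sides at ωB97M-V/def2-TZVP//B3LYP-D3(BJ)/def2-SVP in the gas phase: the 3-pyridyl member, -37.5 kcal/mol; the isobutyl member, -36.0 kcal/mol, and the dimethoxymethyl member, -35.4 kcal/mol, about the same; the 2-pyridyl member, -33.6 kcal/mol.

Does the reaction energy go along with the barrier here?

Among the four members, in every pair that differs in both, the lower barrier in electronic energy above the separated molecules at ωB97M-V/def2-TZVP//B3LYP-D3(BJ)/def2-SVP in the gas phase goes with the lower reaction energy between the separate, relaxed molecules of the two sides.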